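In `CC[N+:1](=[CH2:9])[O-:7]`, N1 carries an ethyl group and is bonded to both reacting ends: the methylene carbon C9 through a double bond and O7, which bears the negative charge, through a single bond. In `COC(OC)[C:3]#[CH:4]`, the triple bond joins C4, which bears only a hydrogen, to C3, which bears the dimethoxymethyl group. Two orientations of the pair are open, and both end in a five-membered ring holding N1, C9, C3, C4 and O7. The substituted carbon at oxygen path is drawn `CC[N+:1](=[CH2:9])[O-:7].COC(OC)[C:3]#[CH:4]>>CC[N:1]1[CH2:9][CH:4]=[C:3](C(OC)OC)[O:7]1`: C9-C4 and O7-C3 form. The substituted carbon at carbon path is drawn `CC[N+:1](=[CH2:9])[O-:7].COC(OC)[C:3]#[CH:4]>>CC[N:1]1[CH2:9][C:3](C(OC)OC)=[CH:4][O:7]1`: C9-C3 and O7-C4 form. In both products C9-N1 drops to a single bond, and the link between C3 and C4 is drawn double.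

The forecaster judged that the acetal group would act much like an alkyl group. It reasoned that the filled alkyne orbital would have its larger lobe on C4. It reasoned that the empty nitrone orbital would have its larger lobe on C9. Matching these lobes would place C9 on C4 and O7 on C3. The forecaster argued that O7 would be a good partner for the internal carbon C3. The forecaster expected that the substituted carbon at oxygen path would have the lower barrier.

Unless something else is named, an energy here is an electronic energy at ωB97M-V/def2-TZVP on geometries from B3LYP-D3(BJ)/def2-SVP in the gas phase and a barrier is counted from the separated molecules. The blind forecast that the substituted carbon at oxygen path would have the lower barrier does not hold: the barrier in electronic energy above the separated molecules at ωB97M-V/def2-TZVP//B3LYP-D3(BJ)/def2-SVP in the gas phase on the substituted carbon at oxygen path, 11.0 kcal/mol, and that on the substituted carbon at carbon path, 10.7 kcal/mol, are about the same.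

What do the two transition states look like? At each, the reacting atoms form a ring of five atoms. How far have the new bonds come there? By bond order is meant the Wiberg bond order in the IAO basis, at B3LYP-D3(BJ)/def2-SVP. The substituted carbon at oxygen path brings C9 to C4 and O7 to C3. C9-C4 has covered 35% of the way to its product bond order at the transition state of the substituted carbon at oxygen path, while O7-C3 has covered 28% of the way to its product bond order. On average the two forming bonds stand at 31% of their change in bond order. The substituted carbon at carbon path exchanges the partners, with C9 meeting C3 and O7 meeting C4. C9-C3 has covered 34% of the way to its product bond order at the transition state of the substituted carbon at carbon path, while O7-C4 has covered 30% of the way to its product bond order. On average the two forming bonds stand at 32% of their change in bond order. C9-C3 and O7-C4 are about equally far along at the transition state of the substituted carbon at carbon path.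

Set against each other, the barrier in electronic energy above the separated molecules at ωB97M-V/def2-TZVP//B3LYP-D3(BJ)/def2-SVP in the gas phase of the substituted carbon at carbon path and that of the substituted carbon at oxygen path lie 0.3 kcal/mol apart, which counts as about the same. The substituted carbon at carbon path and the substituted carbon at oxygen path lie too close to name a winner. For the two ring products, the reaction energy in electronic energy between the separate, relaxed molecules of the two sides at ωB97M-V/def2-TZVP//B3LYP-D3(BJ)/def2-SVP in the gas phase on the substituted carbon at oxygen path, -52.5 kcal/mol, and that on the substituted carbon at carbon path, -52.2 kcal/mol, are about the same.

Back at the saddle points, two measures place the paths side by side. The mean share of their change in bond order that the two forming bonds have made at the transition state of the substituted carbon at oxygen path, 31%, and that at the transition state of the substituted carbon at carbon path, 32%, are about the same. The second measure is synchronicity: the synchronicity at the transition state of the substituted carbon at oxygen path, 0.88, is smaller than that at the transition state of the substituted carbon at carbon path, 0.94. As for the position along the path, the transition state is early in both paths. The method of the geometries supplies a second pair of barriers, and the barrier in electronic energy above the separated molecules at B3LYP-D3(BJ)/def2-SVP in the gas phase on the substituted carbon at oxygen path, 5.4 kcal/mol, and that on the substituted carbon at carbon path, 4.8 kcal/mol, are about the same.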